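Read the diene off first: `F/[CH:8]=[CH:2]/[CH:9]=[CH2:1]`. Fluorine sits on C8, one end of the diene, while C1 at the other end is an unsubstituted methylene, and C2 and C9 are the inner carbons. The dienophile is `C/[CH:6]=[CH:5]/C=O`, with the methyl group on C6 and the formyl group on C5. Both alkene carbons of the dienophile carry one group each, so the two molecules can meet in two pairings.

The meta pairing is `F/[CH:8]=[CH:2]/[CH:9]=[CH2:1].C/[CH:6]=[CH:5]/C=O>>C[C@H:6]1[C@H:8](F)[CH:2]=[CH:9][CH2:1][C@@H:5]1C=O`. Here C1-C5 forms and C8-C6 forms, which puts the fluorine carbon right beside the methyl carbon. The ortho pairing is `F/[CH:8]=[CH:2]/[CH:9]=[CH2:1].C/[CH:6]=[CH:5]/C=O>>C[C@@H:6]1[CH2:1][CH:9]=[CH:2][C@H:8](F)[C@H:5]1C=O`. Here C1-C6 forms and C8-C5 forms, which puts the fluorine carbon right beside the formyl carbon. Either way a ring of six atoms closes, C9-C2 rises to a double bond, and C1-C9, C2-C8 and C5-C6 each drop to a single bond. Each pairing comes in an endo and an exo form, with the formyl group as reference, so four paths leave from the same two molecules.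

The forecaster reasoned that fluorine would act as a weak lone-pair donor and would put the largest frontier coefficient of the diene on C1. It reasoned that the aldehyde would polarise the dienophile and place its largest coefficient on C6. Matching those two ends should mean forming C1-C6 early, which would be the ortho pairing. The meta pairing would force the two substituted carbons C8 and C6 into one forming bond and should be electronically mismatched. The forecaster expected that both ortho paths would lie below both meta paths. Within each pairing the endo form should let the aldehyde carbonyl lie over the developing diene system and gain some stabilisation. The exo form would lose that contact. The forecaster expected that the endo ortho path would have the lowest barrier, followed by the exo ortho path and the endo meta path, with the exo meta path highest.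

The level is ωB97M-V/def2-TZVP//B3LYP-D3(BJ)/def2-SVP in the gas phase, the energies are given in electronic energy and a barrier is counted from the separated molecules, unless something else is named. The blind forecast that the barriers would rise in the order the endo ortho path, the exo ortho path, the endo meta path and the exo meta path stays open: the calculation does not settle it: in rising order of the barrier in electronic energy above the separated molecules at ωB97M-V/def2-TZVP//B3LYP-D3(BJ)/def2-SVP in the gas phase: the exo meta path, 18.7 kcal/mol, and the endo ortho path, 18.8 kcal/mol, and the exo ortho path, 18.9 kcal/mol, and the endo meta path, 19.1 kcal/mol, about the same.

Now the saddle points. At each one the reacting atoms form a ring of six atoms, and the carbonyl group on C5 is s-cis in all four. By bond order is meant the Wiberg bond order in the IAO basis, by charge the IAO charge, at B3LYP-D3(BJ)/def2-SVP. The transition state is early in all four paths.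

Start with the endo meta path. There C1-C5 has covered 28% of the way to its product bond order at the transition state of the endo meta path, and C8-C6 has covered 43% of the way to its product bond order. The ortho pairing in its exo form joins the atoms the other way: C1-C6 has covered 47% of the way to its product bond order at the transition state of the exo ortho path, while C8-C5 has covered 24% of the way to its product bond order. Back in the meta pairing with the exo form, C1-C5 has covered 28% of the way to its product bond order at the transition state of the exo meta path, and C8-C6 has covered 44% of the way to its product bond order. For the endo form of the ortho pairing, C1-C6 has covered 47% of the way to its product bond order at the transition state of the endo ortho path, and C8-C5 has covered 22% of the way to its product bond order.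

Next, the barriers set directly against each other. The barrier in electronic energy above the separated molecules at ωB97M-V/def2-TZVP//B3LYP-D3(BJ)/def2-SVP in the gas phase of the endo ortho path and that of the exo meta path lie 0.1 kcal/mol apart, which counts as about the same. The exo meta path and the endo ortho path lie too close to name a winner. Taking the exo meta path as reference, the barrier in electronic energy above the separated molecules at ωB97M-V/def2-TZVP//B3LYP-D3(BJ)/def2-SVP in the gas phase of the endo meta path and that of the exo meta path lie 0.4 kcal/mol apart, which counts as about the same. With the same reference, the barrier in electronic energy above the separated molecules at ωB97M-V/def2-TZVP//B3LYP-D3(BJ)/def2-SVP in the gas phase of the exo ortho path and that of the exo meta path lie 0.2 kcal/mol apart, which counts as about the same. The four paths come to a range of 0.4 kcal/mol between the lowest and the highest value of the barrier in electronic energy above the separated molecules at ωB97M-V/def2-TZVP//B3LYP-D3(BJ)/def2-SVP in the gas phase in the series.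

Which forming bond has come further on each path? At the transition state of the endo meta path, C8-C6 is further along than C1-C5, and C8-C6 is further along than C1-C5 at the transition state of the exo meta path. In the ortho pairing, at the transition state of the endo ortho path, C1-C6 is further along than C8-C5, and at the transition state of the exo ortho path, C1-C6 is further along than C8-C5.

Now the two dienophile carbons. They carry a charge of -0.19 e on C5 at the transition state of the endo meta path and a charge of -0.10 e on C6. The same two atoms carry a charge of -0.20 e on C5 at the transition state of the exo meta path and a charge of -0.08 e on C6. In the ortho pairing they carry a charge of -0.23 e on C5 at the transition state of the exo ortho path and a charge of -0.06 e on C6. The endo form has a charge of -0.22 e on C5 at the transition state of the endo ortho path and a charge of -0.08 e on C6.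

On to the product side. The meta pairing in its endo form comes to a reaction energy on the endo meta path of -44.0 kcal/mol in electronic energy between the separate, relaxed molecules of the two sides at ωB97M-V/def2-TZVP//B3LYP-D3(BJ)/def2-SVP in the gas phase. Its exo partner shows a reaction energy on the exo meta path of -43.2 kcal/mol in electronic energy between the separate, relaxed molecules of the two sides at ωB97M-V/def2-TZVP//B3LYP-D3(BJ)/def2-SVP in the gas phase. The ortho pairing in its exo form has a reaction energy on the exo ortho path of -42.5 kcal/mol in electronic energy between the separate, relaxed molecules of the two sides at ωB97M-V/def2-TZVP//B3LYP-D3(BJ)/def2-SVP in the gas phase. Its endo partner shows a reaction energy on the endo ortho path of -42.5 kcal/mol in electronic energy between the separate, relaxed molecules of the two sides at ωB97M-V/def2-TZVP//B3LYP-D3(BJ)/def2-SVP in the gas phase.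

One more set of barriers belongs in these notes. The calculation also has a barrier on the endo meta path of 12.3 kcal/mol in electronic energy above the separated molecules at B3LYP-D3(BJ)/def2-SVP in the gas phase. Next comes a barrier on the exo ortho path of 11.7 kcal/mol in electronic energy above the separated molecules at B3LYP-D3(BJ)/def2-SVP in the gas phase. Then comes a barrier on the exo meta path of 11.8 kcal/mol in electronic energy above the separated molecules at B3LYP-D3(BJ)/def2-SVP in the gas phase. And there is a barrier on the endo ortho path of 11.8 kcal/mol in electronic energy above the separated molecules at B3LYP-D3(BJ)/def2-SVP in the gas phase.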